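The forecaster could see the structures and the bonds that change, and it could see no number of the calculation.

The reaction as drawn is `c1c[c:1]([Cl:2])cc(CN(C2CCNCC2)C)c1C#N.[n-:6]1cccn1>>C(#N)c1c(c[c:1](-[n:6]2cccn2)cc1)CN(C1CCNCC1)C.[Cl-:2]`.

As drawn, the step is an attack by an anionic nucleophile on a halogen-bearing aromatic carbon.

The substrate bears a chlorine atom on C1, and the pyrazolide carries its negative charge on N6. The bond C1-N6 forms and C1-Cl2 breaks, and chloride is the other product.

How high should the barrier be? The forecaster reasoned that the cyano group para to C1 would take up the negative charge in the ring, and that one such group would activate only moderately. It judged the pyrazolide a delocalized and only moderately basic anion, and it expected no especially aggressive attack. The forecaster assumed that some binding between the two partners would be given up at C1, and that this loss would raise the barrier. The forecaster inferred its figure from that moderate activation and that lost binding.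

What should the two changing bonds look like at the saddle point? The forecaster expected C1-N6 to be longer than a normal aryl-nitrogen bond. It reasoned that chloride departure would be coupled to addition, so it expected C1-Cl2 to be moderately stretched beyond its usual length.

Where do the energies come from? The origin of energies and coordinates is a neural network potential, OrbMol v2. Values are gas-phase electronic energy, counted from the complex of both partners, unless said otherwise.

How high is the barrier, then? The calculation returns a barrier of 12.3 kcal/mol. The blind forecast of 23.0 kcal/mol for the barrier ended up 10.7 kcal/mol too high. A single starting conformer underlies the barrier.

What energy does the whole step carry? This step has a -40.4 kcal/mol reaction energy, between the path's two minima, the products staying together as one complex.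

GFN2-xTB gave both the charges and the Wiberg bond orders. What bonding does the saddle point hold? The computed structure has a C1-N6 bond order of 0.37 in the transition state, beside a C1-Cl2 bond order of 0.90.

And what of the charge on the two partners? The pyrazolide has given up charge at the transition state, and the substrate has taken up charge at the saddle point.

How long is the new bond at the transition state? The computed structure shows C1-N6 measuring 1.99 Å at the saddle. The guess of 1.80 Å for C1-N6 was 0.19 Å too short. Next comes C1-N6 measuring 1.41 Å at the path's end.

How long is the bond to chlorine? The calculation returns C1-Cl2 measuring 1.74 Å in the path's first minimum, beside C1-Cl2 at 1.79 Å at the saddle point. The forecast of 2.12 Å for C1-Cl2 proved 0.33 Å too long. The potential imitates ωB97M-V/def2-TZVPD. To agree with DFT on steps of this kind, the energy of the saddle point was lowered by three tenths of a kcal/mol.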